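Exam question: follow the step `C[N-:1][N+:5]#[C:7]c1cc(F)cc(F)c1.N#CC[N:6]=[CH2:8]>>C[N:1]1[N:5]=[C:7](c2cc(F)cc(F)c2)[N:6](CC#N)[CH2:8]1` from the reactant end of its path to the product end, and state where its transition state lies and how high its barrier is.

At the reactant end stand two molecules with no drawn bond between them. The one partner is `C[N-:1][N+:5]#[C:7]c1cc(F)cc(F)c1`. Its N1 carries a methyl group and a formal negative charge and is joined by a single bond to N5. N5 carries a formal positive charge and is joined to C7 by a triple bond, and C7 bears a phenyl ring with two fluorine atoms on it. The other partner is `N#CC[N:6]=[CH2:8]`. Its C8 is a methylene end, joined to N6 by a double bond, and N6 bears a methylene group that ends in the cyano group.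

As drawn, from left to right, this step is a 1,3-dipolar cycloaddition of a nitrile imine to an imine.

Reading the two sides against each other gives the bond changes. Two bonds form: C7-N6 and N1-C8. N6-C8 drops to a single bond. C7-N5 is a triple bond on the left and a double bond on the right. The formal charges drawn on N1 and N5 are gone on the right, and the product `C[N:1]1[CH2:8][N:6](CC#N)[C:7](c2cc(F)cc(F)c2)=[N:5]1` is drawn neutral. It has a five-membered ring made of N1, N5, C7, N6 and C8. In that ring N1 keeps its methyl group, C7 keeps the fluorinated phenyl ring and N6 keeps the chain with the cyano group.

Two conventions are needed to follow these changes along the path. By bond order is meant the Wiberg bond order in the IAO basis. Unless something else is named, an energy here is an electronic energy at B3LYP-D3(BJ)/def2-SVP in the gas phase and a barrier is counted from the complex of the two partners.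

The bonds to look at on the climb are C7-N6 and N1-C8: at 26% of the stretch of the path in which the bonds change, the electronic energy at B3LYP-D3(BJ)/def2-SVP in the gas phase is 4.7 kcal/mol above the complex of the two partners, with C7-N6 at 2.31 Å (bond order 0.17), N1-C8 at 2.41 Å (0.18).

Where does the transition state lie? The transition state lies at 32% of the stretch of the path in which the bonds change. How far have the bond changes come there? Judged by how far the bond changes have come at the transition state, 21% on average (under 40% early, over 60% late), the transition state is early; the per cent of the stretch says where it lies on the way, which is another measure. How high does it stand? The calculation gives a 5.0 kcal/mol barrier above the complex of the two partners, in electronic energy at B3LYP-D3(BJ)/def2-SVP in the gas phase. Beside that barrier stands a 6.4 kcal/mol barrier above the complex of the two partners, in electronic energy at ωB97M-V/def2-TZVP//B3LYP-D3(BJ)/def2-SVP in the gas phase. The path has a single stage.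

Past the transition state, the bonds to look at are again C7-N6 and N1-C8: at 99% of the stretch of the path in which the bonds change, the electronic energy at B3LYP-D3(BJ)/def2-SVP in the gas phase is 45.6 kcal/mol below the complex of the two partners, with C7-N6 at 1.46 Å (bond order 0.99), N1-C8 at 1.51 Å (0.94). At 99% of that stretch the path is not yet at its end: the energy there lies 6.8 kcal/mol above the minimum at the product end of the path. The whole step has a reaction energy that comes to -52.4 kcal/mol between the minima at the two ends of the path, in electronic energy at B3LYP-D3(BJ)/def2-SVP in the gas phase.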